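`Clc1cccc([C:3]#[N+:8][O-:7])c1.CCO[C:4]#[CH:5]`

Take the two partners in turn, and read the groups off the drawing. In one partner, C3 carries a benzene ring with a chlorine on it, C3 is triply bonded to N8, and N8 is bonded to O7. The formal charges stand as plus on N8 and minus on O7. In the other partner, C4 carries an ethoxy group through its oxygen, C4 is triply bonded to C5, and C5 carries one hydrogen. So one end of that triple bond bears the ethoxy group, and the other end bears a hydrogen. Here is the step as drawn: `Clc1cccc([C:3]#[N+:8][O-:7])c1.CCO[C:4]#[CH:5]>>CCO[c:4]1[c:3](-c2cccc(Cl)c2)[n:8][o:7][cH:5]1`. As drawn, from left to right, this step is a 1,3-dipolar cycloaddition of a nitrile oxide to an alkyne.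

Now read the right-hand side. Which atoms have met? C3 is joined to C4, and O7 is joined to C5. Two bonds form, then: C3-C4 and O7-C5. The product holds a ring of five atoms, namely C3, C4, C5, O7 and N8. You find C3-N8, N8-O7 and C4-C5 inside that ring, each between the same two atoms as on the left. The chlorine-bearing benzene ring stays on C3, the ethoxy group stays on C4, and the hydrogen stays on C5.

Two conventions come in here. For the energies, the level is B3LYP-D3(BJ)/def2-SVP in the gas phase, the energies are given in electronic energy and a barrier is counted from the complex of the two partners, unless something else is named, and by bond order is meant the Wiberg bond order in the IAO basis. The path has a single stage.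

So walk along that path from the reactant end. Where does the transition state lie? The transition state lies at 24% of the stretch of the path in which the bonds change. How far have the two forming bonds come there? The two forming bonds have made 20% of their change in bond order at the transition state, on average: by that measure (under 40% early, over 60% late) it is early; where it lies on the way, in per cent of the stretch, is another measure. And how high is the barrier? The calculation gives a 19.4 kcal/mol barrier above the complex of the two partners, in electronic energy at B3LYP-D3(BJ)/def2-SVP in the gas phase. Beside it stands a 21.5 kcal/mol barrier above the complex of the two partners, in electronic energy at ωB97M-V/def2-TZVP//B3LYP-D3(BJ)/def2-SVP in the gas phase.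

Now put your finger on C3-C4 and O7-C5. 25% into the stretch of the path in which the bonds change, the electronic energy at B3LYP-D3(BJ)/def2-SVP in the gas phase stands at 19.4 kcal/mol above the complex of the two partners; C3-C4 is 2.22 Å long (bond order 0.27), O7-C5 is 2.31 Å long (0.22). Keep your eye on C3-C4 and O7-C5 once more. 76% into that stretch the energy stands at -30.4 kcal/mol; C3-C4 is 1.62 Å long (bond order 0.98), O7-C5 is 1.77 Å long (0.84). Mind you, at 76% of that stretch the path is not yet at its end: the energy there lies 45.4 kcal/mol above the minimum at the product end of the path. Overall the step has a reaction energy of -75.8 kcal/mol between the minima at the two ends of the path, in electronic energy at B3LYP-D3(BJ)/def2-SVP in the gas phase.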